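`C[C:6](O)=[O:5].C[CH:2]1C[NH:4]1>>C[C:6]1(O)[O:5][N:4]1C[CH2:2]C` Of the three places along this path, is the carbonyl oxygen of the acid most negative at the transition state?

As drawn, a methyl-substituted three-membered ring amine meets acetic acid, and the product holds a new three-membered ring of carbon, oxygen and nitrogen with a propyl chain on nitrogen. C2-H4, C6-N4 and N4-O5 form; N4-H4 and C2-N4 break. In naming the two molecules, partner A is `C[CH:2]1C[NH:4]1`, which bears C2, N4 and H4, and partner B is `C[C:6](=[O:5])O`, which bears O5 and C6. In the computed path, at the reactant end of the path the two partners lie side by side in one complex.

In e, and in the order reactant end of the path, transition state, product end, the named atoms bear these IAO charges, at B3LYP-D3(BJ)/def2-SVP: H4 0.23, 0.22, 0.12; N4 -0.43, -0.21, -0.15; C6 0.53, 0.52, 0.49; O5 -0.46, -0.57, -0.37; C2 -0.02, -0.10, -0.22. O5 is the doubly bonded oxygen of the carboxyl group, attached in the drawing to C6 alone, and of the three places it is at the transition state that O5 is most negative: by 0.11 e against the reactant end of the path, by 0.20 e against the product end. N4 is the ring nitrogen of the amine, bonded as drawn to two ring carbons and to H4, and among the named atoms N4 has become more positive by 0.22 e on the way to the transition state, more than any other. For the amine molecule with its methyl group and ring counted whole, partner A as a whole bears a net charge of +0.29 e at the transition state: it has given up that much negative charge to the other partner.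

Again reactant end, transition state, product end of the path: the Wiberg orders (IAO basis, at B3LYP-D3(BJ)/def2-SVP) of the bonds that change: C2-H4 0.00, 0.42, 0.95; C6-N4 0.00, 0.76, 0.92; N4-O5 0.00, 0.31, 0.91; N4-H4 0.92, 0.48, 0.00; C2-N4 0.97, 0.36, 0.01; C6-O5 1.78, 1.24, 0.92. C6-N4 joins the carboxyl carbon to the ring nitrogen, N4-O5 joins that nitrogen to the former carbonyl oxygen, and among the bonds that form or break the one furthest along at the transition state is C6-N4, which forms, at 82% of its change in bond order; the one least far along is N4-O5, which forms, at 34%. The Wiberg orders of an atom's own changing bonds, summed at the reactant end of the path, then at the transition state, then at the product end: O5 (N4-O5 and C6-O5): 1.78, 1.55, 1.83, with its lowest value at the transition state; N4 (C6-N4, N4-O5, N4-H4 and C2-N4): 1.89, 1.91, 1.84, with less than 0.10 between the three. Where a labelled atom with two or more changing bonds is more negative at the transition state than at either end of the path, the sum of these bonds' orders is lowest at the transition state, by 0.10 or more against both ends, in 95 of every 100 such atoms in the steps computed for this set as this one was, neither lowest nor highest by that much in 5, and highest in 0; O5 belongs to the 95 with the lowest sum at the transition state. For this step at the amine ring and the carboxyl group the calculation gives a 78.2 kcal/mol barrier in electronic energy above the separated molecules at ωB97M-V/def2-TZVP//B3LYP-D3(BJ)/def2-SVP in the gas phase.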